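On seeing the structures, the forecaster thought of an alkyl shift joined to a fragmentation. The reaction is `[H]/N=[C:5](\[N:1]=C)[NH:9][CH:6](C)C>>C=[N:1][CH:6](C)C.N=[C:5]=[NH:9]`. The reactant `[H]/N=[C:5](\[N:1]=C)[NH:9][CH:6](C)C` holds a central carbon, C5, bonded to the imine nitrogen N1 and to the amino nitrogen N9, and N9 bears the isopropyl carbon C6. In the products, C6 sits on N1 in `C=[N:1][CH:6](C)C`, and C5 and N9 remain in `N=[C:5]=[NH:9]`. Between the two drawings C6-N1 forms, C6-N9 breaks, and C5-N1 breaks. At the transition state the reacting atoms form a ring of four atoms.

The forecaster reasoned that a saturated carbon bonded partly to two nitrogens at a narrow angle would be unfavourable, and it expected a very high barrier on that ground. It thought that the secondary carbon C6 could carry some cationic character, which should give some relief. It pictured the transition state as an isopropyl cation over an anion of amidinate type. The forecaster argued that an in-plane lone pair on N1 could accept the carbon without calling on the pi system, and that this should help as well. For the geometry, the forecaster inferred that an arrangement like an ion pair should leave both bonds to C6 long. The breaking C6-N9 bond was expected to be stretched well beyond a normal single bond. The forming C6-N1 contact was expected to be of like length or slightly longer. With the alkyl group pictured as equally placed between the two nitrogens, the forecaster judged that the transition state would be central.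

The energies are electronic energies at B3LYP-D3/TZVP in the gas phase, each side as the set optimised it, each molecule on its own: the energies and the saddle point come from the RGD1 data set, which assigned the saddle point to this reaction with a trained classifier and reports no path followed from it at a DFT level. Ours are the bond orders (Wiberg, IAO basis) and the IAO charges, at B3LYP-D3(BJ)/def2-SVP on the set's geometries.

The geometry of the four-atom ring comes before the energies. For the new bond, the optimised saddle point has C6-N1 measuring 2.28 Å at the transition state. The forecast of 2.20 Å for C6-N1 came out 0.08 Å too short, which counts as a hit. The bond that C6 gives up is the next to look at, and the same structure shows C6-N9 measuring 2.42 Å. On this distance, the forecast of 2.15 Å for C6-N9 came out 0.27 Å too short. Set side by side, C6-N9 at the transition state, 2.42 Å, is longer than C6-N1, 2.28 Å. The third bond of the ring is a different matter: C6-N9 at the transition state, 2.42 Å, is longer than C5-N1, 1.47 Å.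

The bond orders describe the same picture in another currency. The two contacts of C6 carry a bond order of 0.28 for C6-N1 at the transition state and a bond order of 0.32 for C6-N9. The bond from the central carbon to the imine nitrogen has a bond order of 0.92 for C5-N1, and its neighbour in the ring has a bond order of 1.37 for N9-C5.

The energies can now be stated. In the calculation the step has a reaction energy that comes to 17.4 kcal/mol. For the back reaction, from the imine and the carbodiimide, there is a reverse barrier of 63.1 kcal/mol above the separate products. In the forward direction the saddle point corresponds to an 80.5 kcal/mol barrier above the reactant. Against that value, the blind forecast of 75.0 kcal/mol for the barrier came out 5.5 kcal/mol too low.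

What remains is how far each bond has come at the saddle point, expressed as a share of its own change between reactant and products. For the two bonds to C6: C6-N1 stands at 28% of its change in bond order at the transition state, and C6-N9 stands at 67% of its change in bond order. At the transition state, C6-N9 is further along than C6-N1. For the bond to the central carbon, C5-N1 stands at 14% of its change in bond order at the transition state. At the transition state, C6-N9 is further along than C5-N1. Over the whole ring, the three forming and breaking bonds have made 36% of their change in bond order on average at the transition state. As to the position of the saddle point, the blind forecast that the transition state would be central does not hold: this is an early transition state.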